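Two aryl groups first. The fluorophenyl ring hangs on boron, and the fused heteroaryl ring system hangs on palladium. Here is the step: `[Pd+:4](<-[P:1](C(C)(C)C)(C(C)(C)C)C(C)(C)C)([c:5]1c2c(n(n1)[C@@H]1[C@@H]([C@H](O)[C@@H](C)O1)O)ncnc2N)<-[OH:6][B-:2]1([c:3]2ccc(F)cc2)OCCO1>>[Pd:4](<-[P:1](C(C)(C)C)(C(C)(C)C)C(C)(C)C)([c:5]1c2c(ncnc2n([C@H]2O[C@H](C)[C@@H](O)[C@H]2O)n1)N)(<-[OH:6][B:2]1OCCO1)[c:3]1ccc(F)cc1`. What happens here is the transmetalation of an aryl boronate to palladium. C3 leaves B2 for Pd4. At the start C3 is bound to B2 and already reaches the fourth site on Pd4. The phosphine is tri-tert-butylphosphine, bound through P1. I read the other atoms on Pd4 as C5 and the hydroxyl oxygen O6. On B2 I count C3, O6 and the two oxygens of a five-membered ring. The heteroaryl unit joins a five-membered ring to a six-membered ring. That six-membered ring carries an amino group, and a ring nitrogen of the five-membered ring carries a sugar ring. The origin of both geometries and energies is the neural network potential OrbMol v2. I set the forecast down before I open the results.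

The forecaster saw a cationic, crowded palladium centre and an electron-rich boronate whose C3-B2 bond was already long and polarised towards the metal. The forecaster judged the fluoroaryl ring to be held near by the bridging O6, which made the step an intramolecular slide of C3 rather than a true approach. The forming bond, the forecaster reasoned, had little distance to travel and at the transition state still stayed longer than a finished bond. Meanwhile the C3-B2 bond had to stretch, boron relaxed towards a three-coordinate form, and O6 became a weakened donor to palladium. The para fluorine and the bulky phosphine opposite the new bond both worked against transfer, yet charge neutralisation in the gas phase strongly favoured it. Rearranging the stabilised starting contact still cost some energy, so the forecaster committed to a modest barrier and a fairly early, three-centred saddle point.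

Now the calculation. Gas-phase electronic energy is meant, counted from the starting minimum. I find a 10.0 kcal/mol barrier. One initial conformer lies behind the barrier. How did the forecast do on energy? For the barrier the guess, 10.0 kcal/mol, equals what was computed. Where does the step end? The end lies at -0.7 kcal/mol against the start, which counts as level. The potential was built to copy ωB97M-V/def2-TZVPD. I turn to the new bond. At the outset Pd4-C3 is 2.34 Å, at the top 2.14 Å, at the finish 2.03 Å. The guess for the forming bond at the transition state, 2.24 Å, lay 0.10 Å too long. What happens to the old bond? C3-B2 passes from 1.64 Å at the outset to 2.00 Å at the top. For the breaking bond at the saddle point the forecast came to 1.82 Å, 0.18 Å too short. What does the oxygen do on boron? B2-O6 runs from 1.55 Å at the outset to 1.45 Å at the top and to 1.39 Å at the finish. How does the same oxygen hold on palladium? Pd4-O6 is 2.17 Å at the outset and 2.21 Å at the top. I check the heteroaryl carbon. Pd4-C5 is 1.94 Å at the outset, 1.95 Å at the top and 1.95 Å at the finish. I check the phosphine too. Pd4-P1 runs from 2.33 Å at the outset to 2.40 Å at the top and to 2.48 Å at the finish. What stands across from what? At the top the four atoms on Pd4 pair off, C3 across from P1 and O6 across from C5. The angle P1-Pd4-C3 is 175° at the top and 173° at the finish. I stop at this product geometry. No further arrangement of the groups round palladium was computed.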